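`CCOC(=O)[C@@H]1[C@@H](C)[C@@H:9]2[CH:4]=[CH:1][C@H:8]1[C:3](=O)[O:7]2`

Which bonds have to be made and broken among C8, C9, C3, O7, C1 and C4 in `CCOC(=O)[C@@H]1[C@@H](C)[C@@H:9]2[CH:4]=[CH:1][C@H:8]1[C:3](=O)[O:7]2>>O=[C:3]=[O:7].CCOC(=O)[C@@H]1[C@@H](C)[CH:9]=[CH:4][CH:1]=[CH:8]1`?

The step drawn here, read from left to right, is a retro-Diels-Alder loss of carbon dioxide from the bicyclic adduct of a 2-pyrone and an alkene.

What does the reactant look like at these atoms? C8 and C9 are its two bridgeheads, each carrying one hydrogen. Three bridges of two atoms join them. One is C1 and C4, linked by a double bond, with C1 on C8 and C4 on C9. One is the lactone bridge, with C3 on C8 and O7 on C9, and C3 also carries a carbonyl oxygen. The third consists of two unlabelled carbons: the one on C8 bears an ethyl ester group, and the one on C9 bears a methyl group.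

Which bonds break? C8-C3 breaks and C9-O7 breaks, and these are the two bonds that tie the lactone bridge to the bridgeheads.

Which bonds are made? No bond forms between atoms that were apart in the reactant. C8-C1 rises to a double bond, C4-C9 rises to a double bond, and O7-C3 rises to a double bond, while C1-C4 drops to a single bond.

What comes out? There are two molecules. One is carbon dioxide, built from C3, O7 and the carbonyl oxygen. The other is a cyclohexadiene, a six-membered carbocycle of C8, C1, C4, C9 and the two carbons bearing the ester and methyl groups.

One level serves throughout, B3LYP-D3(BJ)/def2-SVP, and the energies are electronic; as its zero a barrier has the reactant at its lowest located minimum; no structure was relaxed in a solvent model: each such model acts on the gas-phase geometries as they are.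

The barrier of this step is 29.5 kcal/mol in a conductor-like polarizable continuum model of acetonitrile, 29.9 kcal/mol in the SMD (solvation model based on density) continuum model of acetonitrile, a shift of +0.4 kcal/mol with the change of model.

Among the steps counted for the class, 400 in all, eight of ten shifts lie from +0.1 kcal/mol to +0.4 kcal/mol, around a median of +0.3 kcal/mol; this step is one of the counted; it lies at the upper edge of that span.

Where a further step of this class comes in, the barrier in the SMD model of acetonitrile is estimated as the one in the conductor-like model of acetonitrile plus 0.3 kcal/mol, in most cases within 0.2 kcal/mol (so far does the span reach from its median); the margin is on the shift alone, not on how true either model is; at 0.2 kcal/mol the margin is over half of the median's 0.3 kcal/mol: the rule says which way the barrier shifts rather than how far.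

With this step's own numbers the rule reads 29.5 kcal/mol plus 0.3 kcal/mol, or 29.8 kcal/mol, and the calculation in the SMD model of acetonitrile has 29.9 kcal/mol, so that 0.1 kcal/mol lies between the two, inside the margin; the barrier in the conductor-like model of acetonitrile, left as it is, lies 0.4 kcal/mol from the value computed in the SMD model of acetonitrile.

How often such an estimate holds was counted on some computed cases of the class; for further cases it may hold less often.

On the same geometries the more reliable ωB97M-V/def2-TZVP puts this step's gas-phase barrier 7.2 kcal/mol higher than B3LYP-D3(BJ)/def2-SVP does.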